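`c1ccc(O[C:2]([CH:4]=[C:9]=[O:8])=[O:1])cc1.C[C:3]#[C:5]C`

A phenoxy group sits on C2, beside the carbonyl oxygen O1, and a methyl group sits on each of the alkyne carbons C3 and C5 in the reaction `c1ccc(O[C:2]([CH:4]=[C:9]=[O:8])=[O:1])cc1.C[C:3]#[C:5]C>>C[c:3]1[o:1][c:2](Oc2ccccc2)[cH:4][c:9](=[O:8])[c:5]1C`. The step drawn here, read from left to right, is a [4+2] cycloaddition of an alpha-oxoketene with an alkyne to a 4H-pyran-4-one. The alpha-oxoketene `c1ccc(O[C:2]([CH:4]=[C:9]=[O:8])=[O:1])cc1` is a phenyl ester in which C2 is doubly bonded to O1 and singly bonded to C4 and to the phenoxy oxygen. C4 carries one hydrogen and is doubly bonded to C9. C9 is the ketene carbon, with a second double bond to O8 and no substituent. The atoms O1, C2, C4 and C9 make up a chain of four, and its two ends are the atoms that react. The alkyne `C[C:3]#[C:5]C` is symmetrical as drawn: C3 and C5 are joined by a triple bond, and neither carries a hydrogen. Two bonds form and none breaks: O1-C3 is a new bond at one end of the chain, and C9-C5 is a new bond at the other. Within the chain, O1-C2 drops to a single bond, C2-C4 rises to a double bond and C4-C9 drops to a single bond. C3-C5 drops to a double bond. The product `C[c:3]1[o:1][c:2](Oc2ccccc2)[cH:4][c:9](=[O:8])[c:5]1C` has a new six-membered ring with O1 as its ring oxygen, and O8 stands outside the ring as a carbonyl oxygen on C9. C3 now bears O1 beside its methyl group, and C5 now bears C9 beside its methyl group. Geometries from B3LYP-D3(BJ)/def2-SVP; on them electronic energies in the gas phase, barriers from the separated molecules. From B3LYP-D3(BJ)/def2-SVP to B3LYP-D3(BJ)/def2-TZVP this step's barrier goes from 14.8 kcal/mol to 18.4 kcal/mol: by +3.6 kcal/mol. The class's own record, 47 steps computed alike: a median move of +3.4 kcal/mol, eight of ten from +2.9 kcal/mol to +4.1 kcal/mol: this step lies inside that span. In eight of ten or more of these steps the class's median, added to the barrier at B3LYP-D3(BJ)/def2-SVP, gave the barrier at B3LYP-D3(BJ)/def2-TZVP to within 0.7 kcal/mol: on a next step of the class computed alike allow for that much. On this step itself 14.8 kcal/mol with the median added gives 18.2 kcal/mol, 0.2 kcal/mol from the 18.4 kcal/mol at B3LYP-D3(BJ)/def2-TZVP: within that allowance.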